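`CN(C)C(=O)[C:5](/[CH:9]=[CH:1]\[CH:6]=[CH2:3])=[O:4]`

A dimethylamide group sits on C5, the carbonyl carbon at one end of the reacting chain, and an unsubstituted methylene carbon, C3, stands at the other end, as the drawn reaction shows: `CN(C)C(=O)[C:5](/[CH:9]=[CH:1]\[CH:6]=[CH2:3])=[O:4]>>CN(C)C(=O)[C:5]1=[CH:9][CH:1]=[CH:6][CH2:3][O:4]1`. As drawn, from left to right, this step is a 6 pi electrocyclic ring closure.

The reactant is an open chain in which the carbonyl carbon of the amide is joined directly to C5, so two carbonyl groups stand side by side. Of these, the ketone carbonyl at C5, with its oxygen O4, belongs to the reacting atoms; the amide carbonyl and the nitrogen with its two methyl groups lie outside them. From C5 the chain runs through C9, C1 and C6 to C3, and double and single bonds alternate along it: C5-O4 is double, C9-C5 single, C1-C9 double, C6-C1 single and C3-C6 double. C9, C1 and C6 each carry one hydrogen and no other substituent, and C3 carries two hydrogens. Across the C1-C9 double bond, C5 and C6 stand cis.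

In the step, C3-O4 forms, joining the methylene end to the ketone oxygen. C3-C6, C1-C9 and C5-O4 each drop to a single bond, while C6-C1 and C9-C5 each rise to a double bond. One bond forms and none breaks. The product contains a new six-membered ring of five carbons and one oxygen, in which C3 is a methylene group bonded to O4, and C5 bears both O4 and the intact dimethylamide group.

Barriers from the reactant at its lowest located minimum, in electronic energy, in the gas phase, on geometries optimised at B3LYP-D3(BJ)/def2-SVP. This step's barrier is 19.5 kcal/mol at B3LYP-D3(BJ)/def2-SVP and 20.5 kcal/mol at ωB97M-V/def2-TZVP: it moves by +1.0 kcal/mol. The 171 steps of its class computed alike show +1.8 kcal/mol in the median for that change, eight of ten between +1.0 kcal/mol and +3.1 kcal/mol: this step lies at the lower edge of that span. The barrier at B3LYP-D3(BJ)/def2-SVP with the class's median added came within 1.3 kcal/mol of the barrier at ωB97M-V/def2-TZVP in eight of ten or more of these steps: allow for as much on a next step of the class. This step's own sum, 21.3 kcal/mol, misses its barrier at ωB97M-V/def2-TZVP by 0.8 kcal/mol: within the allowance; without the median added the miss is 1.0 kcal/mol; this step is one of the 171 steps counted.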